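The forecaster could see the structures, the bonds that change, and the level and medium of the calculation. It saw no energy, no length and no bond order from that calculation. The reaction as drawn is `CC(=O)/[CH:8]=[N+:3](/C)[CH2-:1].O=C[CH:9]=[CH2:7]>>CC(=O)[C@H:8]1[N:3](C)[CH2:1][CH2:7][C@H:9]1C=O`. The step drawn here, read from left to right, is a 1,3-dipolar cycloaddition of an azomethine ylide to an alkene. Partner A is `[CH2-:1]/[N+:3](C)=[CH:8]\C(C)=O`, which bears C1, N3 and C8, and partner B is `[CH2:7]=[CH:9]C=O`, which bears C7 and C9.

In partner A, N3 carries a formal positive charge and a methyl group, and C1 carries a formal negative charge. C8 is doubly bonded to N3 and bears the acetyl group. In partner B, C9 bears the formyl group and is doubly bonded to the methylene carbon C7. Two bonds form, C1-C7 and C8-C9, and C9-C7 and N3-C8 each drop to a single bond. The product, `CC(=O)[C@@H]1[C@H](C=O)CCN1C`, is a five-membered ring with one nitrogen atom, and the acetyl and formyl groups stand on adjacent ring carbons.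

The forecaster reasoned that C1 should be the nucleophilic end of partner A and C7 the electrophilic end of partner B. It reasoned that C8 should share its electron density with the acetyl group and that C9 should be far less electrophilic than C7. The forecaster concluded that C1-C7 should be well advanced at the transition state and that C8-C9 should lag well behind it. The forecaster guessed a distance for each of the two. The forecaster judged partner A to be a high-energy dipole and partner B to have a low-lying acceptor orbital, so the step should be fast. The acetyl group on C8 was thought to temper this reactivity somewhat. The forecaster guessed a figure for the barrier above the complex of the two partners. The forecaster inferred that so fast and strongly exothermic a step should have an early transition state.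

The geometry of the calculation comes next. The optimised transition state has a C1-C7 distance of 2.23 Å at the transition state. The forecast of 2.20 Å for C1-C7 was 0.03 Å too short, which counts as a hit. The other new bond stands at a C8-C9 distance of 2.72 Å. The forecast of 2.65 Å for C8-C9 was 0.07 Å too short, which counts as a hit. The finished ring has a C1-C7 distance of 1.56 Å at the product end of the path and a C8-C9 distance of 1.55 Å.

By bond order is meant the Wiberg bond order in the IAO basis, by charge the IAO charge, at B3LYP-D3(BJ)/def2-SVP. The saddle point shows a C1-C7 bond order of 0.35 at the transition state and a C8-C9 bond order of 0.15. Within the partners it shows a C9-C7 bond order of 1.55 and a C1-N3 bond order of 1.34. C1-C7 stands at 32% of its change in bond order, and C8-C9 stands at 14% of its change in bond order. On average the two forming bonds stand at 23% of their change in bond order. The blind forecast that the transition state would be early holds: this is an early transition state. Along the path the bonds change in one stage, and along the path C1-C7 changes before C8-C9.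

The flow of charge between the partners is the next question. Partner A has given up 0.17 e of charge at the transition state, and partner B has taken up 0.17 e of charge at the transition state. Among the frontier orbitals, the calculation places the HOMO of partner A at -5.2 eV at B3LYP-D3(BJ)/def2-SVP and the LUMO of partner A at -1.3 eV at B3LYP-D3(BJ)/def2-SVP. Partner B has the HOMO of partner B at -7.1 eV at B3LYP-D3(BJ)/def2-SVP and the LUMO of partner B at -2.0 eV at B3LYP-D3(BJ)/def2-SVP. The gap from the HOMO of partner B to the LUMO of partner A at B3LYP-D3(BJ)/def2-SVP, 5.9 eV, is larger than the gap from the HOMO of partner A to the LUMO of partner B at B3LYP-D3(BJ)/def2-SVP, 3.2 eV.

Energies enter at this point. The setting, unless another is named: electronic energy with zero-point energy, ωB97M-V/def2-TZVP//B3LYP-D3(BJ)/def2-SVP, the gas phase, with a barrier measured from the complex of the two partners. The transition state computed for this step is the exo one. Reaching the transition state costs each partner a distortion. The electronic distortion energy of partner A at B3LYP-D3(BJ)/def2-SVP in the gas phase, 7.8 kcal/mol, is larger than that of partner B, 4.7 kcal/mol. Against this stands an electronic interaction energy of -18.8 kcal/mol between the two distorted partners at the transition state at B3LYP-D3(BJ)/def2-SVP in the gas phase. The whole step carries a reaction energy of -42.6 kcal/mol at ωB97M-V/def2-TZVP//B3LYP-D3(BJ)/def2-SVP in the gas phase, in electronic energy with zero-point energy, between the minima at the two ends of the path. The climb to the transition state comes out as a 6.7 kcal/mol barrier at ωB97M-V/def2-TZVP//B3LYP-D3(BJ)/def2-SVP in the gas phase, in electronic energy with zero-point energy, above the complex of the two partners. The blind forecast of 7.5 kcal/mol for the barrier in electronic energy with zero-point energy above the complex of the two partners at ωB97M-V/def2-TZVP//B3LYP-D3(BJ)/def2-SVP in the gas phase was 0.8 kcal/mol too high, which counts as a hit.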